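At the reactant end of the path, the whole step can be read from the labelled structures: `CCO[C:5](=O)[O:4]/[CH:3]=[CH:1]\[CH:8]=[N:2]\C>>CCO[C:5](=O)[N:2](C)/[CH:8]=[CH:1]\[CH:3]=[O:4]`. On the left, C5 is the carbonyl carbon of an ethyl carbonate unit: it carries the ethoxy group and the carbonyl oxygen, and its third bond goes to O4. O4 is bonded to C3. C3 is joined to C1 by a double bond, C1 to C8 by a single bond, and C8 to N2 by a double bond. N2 carries a methyl group, and C3, C1 and C8 each carry one hydrogen. A chain of five atoms, O4, C3, C1, C8 and N2, therefore links the oxygen that holds the acyl group to the nitrogen that receives it. On the right, C5 is bonded to N2, which has kept its methyl group and is now bonded to three carbons, and C3 carries O4 as an aldehyde carbonyl.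

As drawn, from left to right, this step is a 1,5-shift of an acyl group from oxygen to nitrogen.

In the drawn structures, N2-C5 forms and O4-C5 breaks. The chain between them changes its bonds too: C8-C1 rises to a double bond, C3-O4 rises to a double bond, N2-C8 drops to a single bond, and C1-C3 drops to a single bond. The ethoxy group and the carbonyl oxygen stay on C5 throughout.

Several things stay open at this stage. How many stages does the path have? How high is the barrier? Where does the transition state lie, and how far have N2-C5 and O4-C5 changed there? Do these two bonds change together or one after the other?

For the answers, the path is followed from the reactant end to the product end. Throughout, energies are given in electronic energy at B3LYP-D3(BJ)/def2-SVP in the gas phase, unless something else is named, and a barrier is counted from the minimum at the reactant end of the path. For the bonds, by bond order is meant the Wiberg bond order in the IAO basis, by charge the IAO charge.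

The atom to watch is C5, through its distances to N2 and to O4: at 3% of the stretch of the path in which the bonds change the electronic energy at B3LYP-D3(BJ)/def2-SVP in the gas phase is 4.5 kcal/mol above the minimum at the reactant end of the path, with N2-C5 at 2.31 Å (bond order 0.10), O4-C5 at 1.38 Å (0.94).

The next thing to look for is the top of the climb. The transition state comes at 30% of the stretch of the path in which the bonds change. The saddle point itself has this geometry at C5: at 30% of the stretch of the path in which the bonds change the electronic energy at B3LYP-D3(BJ)/def2-SVP in the gas phase is 9.3 kcal/mol above the minimum at the reactant end of the path, with N2-C5 at 1.86 Å (bond order 0.42), O4-C5 at 1.47 Å (0.77). The climb comes out as a barrier of 9.3 kcal/mol in electronic energy above the minimum at the reactant end of the path at B3LYP-D3(BJ)/def2-SVP in the gas phase, set beside a barrier of 11.0 kcal/mol in electronic energy above the minimum at the reactant end of the path at ωB97M-V/def2-TZVP//B3LYP-D3(BJ)/def2-SVP in the gas phase. Judged by how far the bond changes have come, the transition state is early. On the number of stages, the path runs in one stage.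

The question of the sequence turns on where each of the two bonds at C5 reaches the midpoint of its change. N2-C5 is half changed at 35% of the stretch of the path in which the bonds change, and O4-C5 is half changed at 48% of that stretch.

Then the same atoms are read at the close of the stretch: at 100% of the stretch of the path in which the bonds change the electronic energy at B3LYP-D3(BJ)/def2-SVP in the gas phase is 7.4 kcal/mol below the minimum at the reactant end of the path, with N2-C5 at 1.43 Å (bond order 0.96), O4-C5 at 2.48 Å (0.04). At 100% of that stretch the path is not yet at its end: the energy there lies 5.7 kcal/mol above the minimum at the product end of the path. The calculation gives a -13.1 kcal/mol reaction energy in electronic energy between the minima at the two ends of the path at B3LYP-D3(BJ)/def2-SVP in the gas phase.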